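In `COC(=O)[C:7]#[N+:1][N-:9]C.N#CC[N:5]=[CH2:3]>>COC(=O)[C:7]1=[N:1][N:9](C)[CH2:3][N:5]1CC#N`, a methyl ester group sits on C7 and a methyl group on N9 of the nitrile imine, while a cyanomethyl group sits on N5 of the imine. As drawn, from left to right, this step is a 1,3-dipolar cycloaddition of a nitrile imine to an imine. The nitrile imine `C[N-:9][N+:1]#[C:7]C(=O)OC` is drawn as the chain C7-N1-N9, with a triple bond between C7 and N1, a positive formal charge on N1 and a negative formal charge on N9. Its partner, the imine `[CH2:3]=[N:5]CC#N`, is an uncharged molecule in which N5 carries a double bond to C3, a methylene end with two hydrogens and no other group. The product `COC(=O)[C:7]1=[N:1][N:9](C)[CH2:3][N:5]1CC#N` is a single uncharged molecule with a five-membered ring made of C7, N1, N9, C3 and N5. Two bonds form. The new bond C7-N5 joins the carbon bearing the ester group to the nitrogen bearing the cyanomethyl group, and the new bond N9-C3 joins the nitrogen bearing the methyl group to the methylene end. No bond breaks outright as drawn. C7-N1 is a triple bond on the left of the arrow and a double bond on the right, and N5-C3 drops to a single bond. The formal charges on N1 and N9 are gone on the product side. For both reaction energies the reactant side's energy is taken off the product side's: a difference between the separate, relaxed molecules of the two sides; everything here is at B3LYP-D3(BJ)/def2-SVP in the gas phase, the geometries and harmonic frequencies too; the class is one in which two molecules become one; each species counts as an ideal gas at 1 atm, 298.15 K. In electronic energy the reaction energy is -64.4 kcal/mol, in free energy -44.8 kcal/mol: this step's correction comes to +19.6 kcal/mol. By itself the entropy term is +16.0 kcal/mol: of two molecules' translation and rotation only one molecule's is left in the product; the rest of the correction, +3.6 kcal/mol, is zero-point energy and thermal enthalpy. Over 22,021 computed steps of every class in which two molecules become one (up to 28 non-hydrogen atoms), the median correction is +18.1 kcal/mol, four in five from +16.1 kcal/mol to +19.7 kcal/mol; for a step whose class is not counted, that gives: electronic reaction energy plus 18.1 kcal/mol, margin 2.0 kcal/mol. That count is mostly of cycloadditions, though, and a whole class of any kind can lie outside its margin, often at about 15 kcal/mol. Among 49 counted steps of this class the median correction is +19.2 kcal/mol; +18.1 kcal/mol to +20.5 kcal/mol holds four in five; this step's own correction lies inside that range. The finer rule puts the reaction energy in free energy of a further step of the class at its electronic reaction energy plus 19.2 kcal/mol, margin 1.3 kcal/mol (how far that range reaches from its median); the two margins come from how far the corrections scatter; the error of the level itself is in neither. For this step the coarser estimate is -46.3 kcal/mol, the computed value -44.8 kcal/mol: 1.5 kcal/mol away, inside the coarser rule's margin of 2.0 kcal/mol. With the class's median instead, -64.4 kcal/mol plus 19.2 kcal/mol makes -45.2 kcal/mol, 0.4 kcal/mol away from the computed -44.8 kcal/mol, inside the class's margin of 1.3 kcal/mol; on this step the class's rule is the closer of the two.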